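Begin at the reactant end of the path, before any bond has started to change. Two separate molecules stand in front of you, so take the step as drawn, with its labels: `C/[N:2]=[N+:7](\C)[N-:5]C(=O)C(F)(F)F.C/[CH:9]=[CH:1]/OC(F)(F)F>>C[N:2]1[N:7](C)[N:5](C(=O)C(F)(F)F)[C@H:1](OC(F)(F)F)[C@H:9]1C`. The step drawn here, read from left to right, is a 1,3-dipolar cycloaddition of an azimine to an alkene.

What is the first molecule? It is the azimine `C/[N:2]=[N+:7](\C)[N-:5]C(=O)C(F)(F)F`, a chain of three nitrogen atoms: N2, N7 and N5. N2 carries a methyl group and is joined by a double bond to N7. N7 carries a methyl group of its own and the formal positive charge. N5 is joined to N7 by a single bond and carries the formal negative charge. N5 also bears a trifluoroacetyl group, bonded through its carbonyl carbon.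

And the second molecule? It is the alkene `C/[CH:9]=[CH:1]/OC(F)(F)F`, with its double bond between C9 and C1. C9 bears a methyl group and one hydrogen. C1 bears one hydrogen and a trifluoromethoxy group, attached through its oxygen. Each end of the alkene thus carries a different group, and so does each end of the nitrogen chain.

Which atoms meet? Trace the labels across the arrow. The bond N2-C9 forms, joining the methyl-bearing end of the chain to the methyl-bearing carbon. The bond N5-C1 forms, joining the nitrogen with the trifluoroacetyl group to the carbon with the trifluoromethoxy group.

What gives way to these two new bonds? N2-N7 drops to a single bond, and C9-C1 drops to a single bond. Nothing breaks outright, and the two molecules simply become one.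

What do you hold at the product end? Look at `C[C@@H:9]1[C@@H:1](OC(F)(F)F)[N:5](C(=O)C(F)(F)F)[N:7](C)[N:2]1C` and count around its ring: N2, N7, N5, C1 and C9, five atoms, three nitrogens in a row and two carbons. The formal charges are gone, and N7 and N5 are neutral as drawn. Every group has stayed on its atom: a methyl group on N2, a methyl group on N7, the trifluoroacetyl group on N5, the trifluoromethoxy group on C1 and a methyl group on C9.

A bond's progress is the share made of its change in Wiberg bond order from end to end of the path; the energies, electronic, in the gas phase, at B3LYP-D3(BJ)/def2-SVP, count from the complex of the two partners. The step has a barrier of 13.8 kcal/mol and a reaction energy of -29.6 kcal/mol. The saddle point has N2-C9 at 2.05 Å (bond order 0.45) and N5-C1 at 2.12 Å (bond order 0.35). 40%: so far, on the mean, the two forming bonds have come at the saddle point; over 45 steps of the class, computed alike, the median is 39%, and the middle eight tenths run from 35% to 41%: this step lies at the upper edge of that span, within a point of its end. Halved at the median of their reaction energies, -26.9 kcal/mol, these steps show a median of 38% at the saddle points of the more downhill half and of 40% in the other half: in this class the bonds have come less far at the saddle points of the more downhill steps; this step is of the more downhill half. Three classes computed alike, in the order of their median reaction energies, each with that median and with the median of how far the bonds have come at its saddle points: a 1,3-dipolar cycloaddition of a nitrile ylide to an alkyne, 46 steps: -91.5 kcal/mol, 16%; this step's class, 45 steps: -26.9 kcal/mol, 39%; a 1,5-shift of an acyl group between the two oxygens of an enol ester of a 1,3-dicarbonyl compound, 73 steps: +0.3 kcal/mol, 50%. Within 4 points of the median of this step's class: there lie eight of ten or more of its steps, and so much a next step of the class has to allow for; less far the more downhill that next step is. The transition state computed for this step is the endo one. Endo and exo go by the alkene's methyl group here, and not by its ether group.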